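Which bonds have to be made and broken in this step, `C[Si](C)(C)O[C-:9]([CH:5]=[CH2:6])[N+:3]#[C:4]C>>C[Si](C)(C)O[C:9]1=[CH:5][CH2:6][C:4](C)=[N:3]1`, and what stands on each side of it?

C4-C6 has to be made, and that one bond is all the drawing asks for in the way of making and breaking. As drawn, from left to right, this step is a 1,5-electrocyclisation of a C-vinyl nitrile ylide. On the left stands an open chain. C9 bears the formal negative charge and is joined to N3, which bears the formal positive charge. N3 is triply bonded to C4, and C4 carries a methyl group. C9 also carries a trimethylsilyloxy group through its oxygen. The vinyl group joins C9 through C5, which bears one hydrogen, and ends at C6, which bears two. On the right stands a neutral molecule, a five-membered ring of four carbons and one nitrogen. The new bond C4-C6 closes it. C5-C6 drops to a single bond, C9-C5 rises to a double bond, and the triple bond from the nitrogen to C4 is a double bond in the product.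

Both levels are run on one set of geometries, from B3LYP-D3(BJ)/def2-SVP; the comparison is of electronic energies in the gas phase; by reaction energy is meant the difference between the reactant and the product, each at its lowest located minimum. This step's reaction energy is -46.6 kcal/mol at B3LYP-D3(BJ)/def2-SVP and -44.7 kcal/mol at B3LYP-D3(BJ)/def2-TZVP: the reaction energy shifts by +1.9 kcal/mol. Over 99 counted steps of this class, the same change of level shifts the reaction energy by +1.2 kcal/mol in the median, by +0.6 kcal/mol to +1.9 kcal/mol in eight of ten; this step, one of those counted, lies at the upper end of that span. Given a further step of the class, add 1.2 kcal/mol to the value at B3LYP-D3(BJ)/def2-SVP, and the result estimates that step's reaction energy at B3LYP-D3(BJ)/def2-TZVP, with a margin of 0.7 kcal/mol, as far as that span reaches from the median; it is the shift's spread that the margin measures: how near either level comes to the true value is another matter. Worked on this step, -46.6 kcal/mol plus 1.2 kcal/mol makes -45.4 kcal/mol; the value computed at B3LYP-D3(BJ)/def2-TZVP is -44.7 kcal/mol, 0.7 kcal/mol away, inside the margin. On the same geometries the more reliable ωB97M-V/def2-TZVP gives this step a reaction energy of -54.5 kcal/mol.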